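Question: which bonds does the step between nitrous oxide and this alkene make and lose, and which groups stand at its reacting atoms? The groups on the reacting atoms can be read off the drawing: `[N-:2]=[N+:1]=[O:4].CC(=O)OC[CH:8]=[C:7](C)C>>CC(=O)OC[C@H:8]1[N:2]=[N:1][O:4][C:7]1(C)C`. As drawn, from left to right, this step is a 1,3-dipolar cycloaddition of nitrous oxide to an alkene. Nitrous oxide is an open chain of three atoms, with N1 in the middle, double-bonded to both N2 and O4; N2 carries a formal negative charge and N1 a formal positive charge. The alkene is an acetate ester whose double bond joins C7 and C8. C7 carries two methyl groups. C8 carries one hydrogen and a methylene group, and that methylene group is bonded to the oxygen of the acetate group. On the right stands one molecule with no formal charges, built around a five-membered ring of C8, N2, N1, O4 and C7, with a double bond between N2 and N1. The new bonds are O4-C7, at the carbon with the two methyl groups, and N2-C8, at the carbon with the methylene group. C7-C8 drops to a single bond, and O4-N1 drops to a single bond. C8 is drawn with a defined configuration in the product. One set of geometries, optimised at B3LYP-D3(BJ)/def2-SVP, serves both levels; all energies are electronic energies in the gas phase; reaction energies are differences between the separate, relaxed molecules of the two sides. At B3LYP/def2-SVP this step's reaction energy is -3.3 kcal/mol; at B3LYP-D3(BJ)/def2-SVP it is -9.2 kcal/mol; that is a shift of -5.9 kcal/mol. For this class (152 counted steps), the median shift is -5.1 kcal/mol, with eight of ten between -6.3 kcal/mol and -3.9 kcal/mol; this step is among those counted and lies inside that span. On a further step of the class, the estimate of the reaction energy at B3LYP-D3(BJ)/def2-SVP is the value at B3LYP/def2-SVP less 5.1 kcal/mol, give or take 1.2 kcal/mol, that span's farthest reach from its median; such a margin covers the move from one level to the other and says nothing of the error left at the second. This step by the rule: -3.3 kcal/mol less 5.1 kcal/mol comes to -8.4 kcal/mol; at B3LYP-D3(BJ)/def2-SVP the calculation gives -9.2 kcal/mol, a gap of 0.8 kcal/mol, inside the margin.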